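`CC[CH:7]=[C:1]=O.CO[CH:9]=[C:2]=O`

The bonds at issue are C7-C2, C1-C9, C7-C1 and C9-C2, in the reaction `CC[CH:7]=[C:1]=O.CO[CH:9]=[C:2]=O>>CC[C@@H:7]1[C:1](=O)[C@@H:9](OC)[C:2]1=O`. The step drawn here, read from left to right, is a [2+2] cycloaddition of two ketenes to a cyclobutane-1,3-dione. The left side holds two separate molecules. In ethylketene, C7 carries an ethyl group and one hydrogen and is doubly bonded to C1, and C1 is in turn doubly bonded to an oxygen atom. In methoxyketene, C9 carries a methoxy group and one hydrogen and is doubly bonded to C2, and C2 is in turn doubly bonded to an oxygen atom. The right side holds one molecule, built on a four-membered ring of carbon atoms. C7-C2 is a new bond, joining the ethyl-bearing carbon of ethylketene to the carbonyl carbon of methoxyketene. C1-C9 is the other new bond, joining the carbonyl carbon of ethylketene to the methoxy-bearing carbon of methoxyketene. No bond is lost outright as drawn: C7-C1 drops to a single bond, and C9-C2 drops to a single bond. C1 and C2 are the carbonyl carbons of the ring, with C7 and C9 between them. C7 and C9 are stereocentres of the product, both drawn with a defined configuration. Both levels are run on one set of geometries, from B3LYP-D3(BJ)/def2-SVP; each reaction energy is taken between the separate, relaxed molecules of the two sides; electronic energies in the gas phase are used throughout. From B3LYP-D3(BJ)/def2-SVP to B3LYP-D3(BJ)/def2-TZVP this step's reaction energy goes from -35.1 kcal/mol to -28.3 kcal/mol, a shift of +6.8 kcal/mol. For this class (52 counted steps), the median shift is +6.9 kcal/mol, with eight of ten between +6.0 kcal/mol and +8.0 kcal/mol; this step, not one of those counted, lies inside that span. For a further step of this class, its reaction energy at B3LYP-D3(BJ)/def2-SVP plus 6.9 kcal/mol stands for the one at B3LYP-D3(BJ)/def2-TZVP, with a margin of 1.1 kcal/mol, that span's farthest reach from its median; what the margin covers is the shift's spread among the counted steps, not the error of either level. For this step the rule yields -35.1 kcal/mol plus 6.9 kcal/mol, that is -28.2 kcal/mol, where B3LYP-D3(BJ)/def2-TZVP gives -28.3 kcal/mol, 0.1 kcal/mol away, inside the margin. This step's reaction energy is better taken from ωB97M-V/def2-TZVP, which on the same geometries gives -34.8 kcal/mol.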